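How high is the barrier for `C[NH:9][C:4](C)(C)[C:2](=O)[OH:8]>>C[NH:9][C:2](=O)[C:4](C)(C)[OH:8]`, and where along the path does its transition state stand?

The forecaster thought of a double exchange across the C2-C4 bond the moment it saw the two structures. Let us read the drawing slowly and see what that thought rests on. In the reactant, the amine nitrogen N9 sits on C4, and C4 also carries two methyl groups. The hydroxyl oxygen O8 sits on the carboxyl carbon C2. In the product, N9 sits on C2 and O8 sits on C4, so an alpha-amino acid has become an alpha-hydroxy amide. C2 and C4 stay bonded to each other in both structures, and the methyl group on N9 stays where it was. The carbonyl oxygen also stays on C2. Reading the two sides against each other, N9-C2 and C4-O8 form, while C2-O8 and C4-N9 break. All four of these bonds lie in one ring of four atoms: C2, C4, N9 and O8.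

Now follow the forecaster's reasoning from there. The forecaster pictured a swap of two heteroatoms between adjacent carbons. It reasoned that such a ring-shaped exchange of sigma bonds would have no favourable orbital pathway. It expected the gas phase to add to the cost, with no solvent or proton relay to stabilise developing charge. The forecaster thought the two methyl groups on C4 would help only a little. They should let C4 carry some positive charge as N9 leaves, and that should ease the break of C4-N9. The carbonyl carbon C2 was thought to be electrophilic enough for N9 to start bonding to it while still attached to C4. The forecaster judged that stretching two bonds at once inside a small ring would outweigh these aids, and it guessed a figure for the barrier on that reasoning.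

The forecaster then turned to the shape of the transition state. It pictured the nitrogen roughly midway between the two carbons. It expected N9-C2 to be a little shorter than C4-N9 because the carbonyl carbon should be a good acceptor. It reasoned that the amide and tertiary alcohol should be more stable than the amine and acid, so the transition state should not be late. The forecaster also argued that both old bonds must be substantially broken, and it concluded that the transition state would be central.

Now we can leave the forecast and go to the calculation, starting with the height of the pass. One convention applies from here on: unless something else is named, an energy here is an electronic energy at ωB97M-V/def2-TZVP on geometries from B3LYP-D3(BJ)/def2-SVP in the gas phase, and a barrier is counted from the minimum at the reactant end of the path. With that settled, the barrier in electronic energy above the minimum at the reactant end of the path in the gas phase, always with the saddle point and the minima on both sides as optimised at B3LYP-D3(BJ)/def2-SVP, comes to 77.3 kcal/mol at B3LYP-D3(BJ)/def2-SVP, 81.1 kcal/mol at M06-2X/def2-TZVP and 78.7 kcal/mol at ωB97M-V/def2-TZVP. The blind forecast of 72.0 kcal/mol for the barrier in electronic energy above the minimum at the reactant end of the path at ωB97M-V/def2-TZVP//B3LYP-D3(BJ)/def2-SVP in the gas phase lies 6.7 kcal/mol under the calculated value. The step as a whole has a reaction energy in electronic energy between the minima at the two ends of the path at ωB97M-V/def2-TZVP//B3LYP-D3(BJ)/def2-SVP in the gas phase that comes to -3.0 kcal/mol.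

Next, take the ring bond by bond, beginning with the nitrogen. The product end gives the yardstick for the forming bond: N9-C2 at 1.35 Å at the product end of the path. The saddle point has N9-C2 at 1.46 Å at the transition state. The forecast of 1.85 Å for N9-C2 is 0.39 Å longer than the calculated value. For the breaking bond on the same nitrogen, the yardstick comes from the reactant end, C4-N9 at 1.46 Å at the reactant end of the path, and the optimised saddle point has C4-N9 at 2.37 Å at the transition state. The forecast of 1.95 Å for C4-N9 is 0.42 Å shorter than the calculated value.

Turn now to the oxygen, the other atom that changes partners. On this side of the ring, C2-O8 at the transition state, 1.52 Å, is shorter than C4-O8, 2.22 Å. The motion across the saddle point comes as a single imaginary frequency of 200i cm-1. Of the stretching of the four forming and breaking bonds in the imaginary mode, C4-O8 makes up 54%.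

That leaves your second question, and it needs one more convention: bond orders are Wiberg bond orders in the IAO basis and charges are IAO charges, at B3LYP-D3(BJ)/def2-SVP. For the two forming bonds, the bond order of C4-O8 at the transition state, 0.20, is smaller than that of N9-C2, 0.90. For the two breaking bonds, the bond order of C2-O8 at the transition state, 0.71, is larger than that of C4-N9, 0.19. Set against the two ends of the path, N9-C2 has made 71% of its change in bond order at the transition state, and C4-O8 has made 19% of its change in bond order. Likewise, C2-O8 has made 35% of its change in bond order, and C4-N9 has made 82% of its change in bond order. The forecaster expected both old bonds to be substantially broken, but C2-O8 is less broken than that. On average the four forming and breaking bonds stand at 52% of their change in bond order. The blind forecast that the transition state would be central holds: the transition state is central.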